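`[Pd:1]([C@@H:4]([CH2:6]c1cc(c(cc1O)O)C(=O)N(C)Cc1ccc(cc1)C(=O)NO)C(=O)OC)(<-[C:3]1N(c2c(cc(cc2C)C)C)C=CN1c1c(C)cc(cc1C)C)[Br:5]`

Next to Pd1 sits C4, which carries a methyl ester and is bonded to C6, the carbon bearing a dihydroxyaryl ring with an amide side chain: `[Pd:1]([C@@H:4]([CH2:6]c1cc(c(cc1O)O)C(=O)N(C)Cc1ccc(cc1)C(=O)NO)C(=O)OC)(<-[C:3]1N(c2c(cc(cc2C)C)C)C=CN1c1c(C)cc(cc1C)C)[Br:5]>>[PdH:1]<-1(<-[C:3]2N(C=CN2c2c(cc(cc2C)C)C)c2c(cc(C)cc2C)C)([Br:5])<-[CH:4](=[CH:6]1c1c(cc(c(C(=O)N(C)Cc2ccc(cc2)C(=O)NO)c1)O)O)C(OC)=O`. What happens here is the loss of a beta hydrogen from a palladium alkyl to the metal. In the starting complex Pd1 holds a dimesityl imidazolylidene carbene and bromide. Both geometries and energies were produced by a neural network potential, OrbMol v2. In the drawing Pd1-H6 forms while C6-H6 breaks; C6 joins Pd1 as part of the bound alkene. At the start H6 and C6 are held by Pd1 in an agostic contact that is not drawn.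

The forecaster was given the drawing, the kind of step and a note on the starting form, and no number. It judged the start already well along the path, a T-shaped neutral centre in which H6 held the fourth site and had only to slide onto the metal while C4-C6 tightened toward a double bond. With C4 opposite the carbene C3, it reasoned that two strong donors competed across the metal, weakening Pd1-C4 and easing the shift from alkyl to side-on alkene, while bromide, roughly opposite H6, left the metal electrophilic enough to pull on that hydrogen. It charged a small cost to the ester on C4, a poorer donor that firmed the metal-carbon bond, and credited the electron-rich dihydroxyaryl ring on C6 with carrying the positive character built there as the hydrogen left and with conjugating into the emerging alkene. The mesityl groups it gave only a minor part in the barrier. It therefore foresaw a low barrier and a saddle point late in hydrogen transfer, with Pd1-H6 almost a full hydride bond and C6-H6 stretched well beyond an agostic length yet still a real contact.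

The calculation answers first on the moving hydrogen. C6-H6 is 1.20 Å in the first minimum and 1.64 Å at the saddle. On C6-H6 in the transition structure the forecaster gave 1.50 Å, which is 0.14 Å too short. At the transition state Pd1-H6 is 1.56 Å, in the second minimum 1.53 Å. The guess of 1.60 Å for Pd1-H6 at the saddle point ended up 0.04 Å too long.

The carbon frame and the ligands follow. Pd1-C6 runs from 2.29 Å in the first minimum to 2.25 Å in the transition state. Pd1-C4 is 2.03 Å in the first minimum, 2.13 Å at the saddle and 2.25 Å in the second minimum. C4-C6 is 1.41 Å at the saddle, against 1.49 Å in the first minimum and 1.37 Å in the second minimum. Pd1-Br5 passes from 2.43 Å through 2.49 Å in the transition structure to 2.54 Å. Pd1-C3 goes from 2.07 Å through 2.04 Å in the transition structure to 1.99 Å. The angle C4-Pd1-Br5 reads 93° in the transition state, against 96° in the first minimum and 84° in the second minimum. At the start C4 stands across Pd1 from C3, at the end the former H6 from Br5; forms with the ligands rearranged were left out. The bound alkene ends with its two groups on one side of the double bond.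

The energies complete the answer. OrbMol v2 approximates ωB97M-V/def2-TZVPD, and a small network trained at this level on similar steps corrected the electronic energies. Zero-point energy is missing from the electronic energies, while a hydrogen moves in this step. Counting starts at the starting form, with gas-phase electronic energy, unless noted. The computation returns a barrier of 4.5 kcal/mol in electronic energy. The barrier is that of a single initial conformer. The guess for the barrier in electronic energy, 5.0 kcal/mol, came out 0.5 kcal/mol too high. The end lies at 0.5 kcal/mol in electronic energy against the start, which counts as level. The step also carries a free energy barrier of 4.0 kcal/mol at 298 K and one atmosphere (low modes after Grimme). The free energy of the step at 298 K comes to 1.2 kcal/mol. The thermal terms stem from the potential without the correction.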